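Start with the drawing, `c1ccc([C:1]2=[CH:7][CH:3]=[CH:6][CH2:8][S:5]2)cc1>>c1ccc([C:1](=[S:5])/[CH:7]=[CH:3]\[CH:6]=[CH2:8])cc1`, and look at which groups sit on the reacting atoms. The left-hand structure is a six-membered ring holding one sulfur atom. S5 has two carbon neighbours: C1, which carries the phenyl group, and C8, a methylene carbon. On the right, S5 is attached to C1 alone, the phenyl group is still on C1, and C8 has become the methylene end of the chain.

Which bond goes? S5-C8 breaks. Reading the two drawings against each other, S5-C1, C8-C6 and C3-C7 each rise to a double bond, while C6-C3 and C7-C1 each drop to a single bond.

As drawn, from left to right, this step is a six-electron ring opening of a 2H-thiopyran, in which the bond from sulfur to the saturated ring carbon breaks, to an open-chain thiocarbonyl compound with a cis middle double bond.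

The saddle point and the minima on both sides were optimised at B3LYP-D3(BJ)/def2-SVP, and every other level here is a single point on those structures. So what can you ask? How high is the barrier, what is the reaction energy, and how far do these numbers differ from level to level?

Energies are given in electronic energy at B3LYP-D3(BJ)/def2-SVP in the gas phase and a barrier is counted from the reactant at its lowest located minimum, unless something else is named.

What does the geometry's own level give? The calculation finds a 25.7 kcal/mol barrier in electronic energy above the reactant at its lowest located minimum at B3LYP-D3(BJ)/def2-SVP in the gas phase. For the open-chain product you have a 13.9 kcal/mol reaction energy in electronic energy between the reactant and the product, each at its lowest located minimum at B3LYP-D3(BJ)/def2-SVP in the gas phase.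

Now keep the structures and change the basis set. Here you get a 26.3 kcal/mol barrier in electronic energy above the reactant at its lowest located minimum at B3LYP-D3(BJ)/def2-TZVP//B3LYP-D3(BJ)/def2-SVP in the gas phase. The product side stands at a 14.1 kcal/mol reaction energy in electronic energy between the reactant and the product, each at its lowest located minimum at B3LYP-D3(BJ)/def2-TZVP//B3LYP-D3(BJ)/def2-SVP in the gas phase. With B3LYP-D3(BJ)/def2-SVP as the reference, B3LYP-D3(BJ)/def2-TZVP//B3LYP-D3(BJ)/def2-SVP moves the barrier, counted from the reactant at its lowest located minimum, by no more than 0.6 kcal/mol, in electronic energy in the gas phase: the two values count as about the same.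

Next comes another single point on the same structures. It gives a 25.6 kcal/mol barrier in electronic energy above the reactant at its lowest located minimum at B3LYP/6-31G(d)//B3LYP-D3(BJ)/def2-SVP in the gas phase. For the product you find an 11.7 kcal/mol reaction energy in electronic energy between the reactant and the product, each at its lowest located minimum at B3LYP/6-31G(d)//B3LYP-D3(BJ)/def2-SVP in the gas phase. With B3LYP-D3(BJ)/def2-SVP as the reference, B3LYP/6-31G(d)//B3LYP-D3(BJ)/def2-SVP moves the barrier, counted from the reactant at its lowest located minimum, by no more than 0.1 kcal/mol, in electronic energy in the gas phase: the two values count as about the same.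

What happens with another functional? The single point there comes to a 30.8 kcal/mol barrier in electronic energy above the reactant at its lowest located minimum at M06-2X/6-311+G(d,p)//B3LYP-D3(BJ)/def2-SVP in the gas phase. The product stands at a 17.2 kcal/mol reaction energy in electronic energy between the reactant and the product, each at its lowest located minimum at M06-2X/6-311+G(d,p)//B3LYP-D3(BJ)/def2-SVP in the gas phase. With B3LYP-D3(BJ)/def2-SVP as the reference, M06-2X/6-311+G(d,p)//B3LYP-D3(BJ)/def2-SVP gives a barrier, counted from the reactant at its lowest located minimum, that is 5.1 kcal/mol higher, in electronic energy in the gas phase.

Same functional, other basis set. You now have a 31.6 kcal/mol barrier in electronic energy above the reactant at its lowest located minimum at M06-2X/6-31G(d)//B3LYP-D3(BJ)/def2-SVP in the gas phase. The product comes with a 17.7 kcal/mol reaction energy in electronic energy between the reactant and the product, each at its lowest located minimum at M06-2X/6-31G(d)//B3LYP-D3(BJ)/def2-SVP in the gas phase. With B3LYP-D3(BJ)/def2-SVP as the reference, M06-2X/6-31G(d)//B3LYP-D3(BJ)/def2-SVP gives a barrier, counted from the reactant at its lowest located minimum, that is 5.9 kcal/mol higher, in electronic energy in the gas phase.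

One more functional remains. Its single point yields a 30.7 kcal/mol barrier in electronic energy above the reactant at its lowest located minimum at ωB97X-D/6-311+G(d,p)//B3LYP-D3(BJ)/def2-SVP in the gas phase. On the product side you read a 16.8 kcal/mol reaction energy in electronic energy between the reactant and the product, each at its lowest located minimum at ωB97X-D/6-311+G(d,p)//B3LYP-D3(BJ)/def2-SVP in the gas phase. With B3LYP-D3(BJ)/def2-SVP as the reference, ωB97X-D/6-311+G(d,p)//B3LYP-D3(BJ)/def2-SVP gives a barrier, counted from the reactant at its lowest located minimum, that is 5.0 kcal/mol higher, in electronic energy in the gas phase.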